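`C[N-:8][N+:3]#[C:1]C(F)(F)F.C/[CH:6]=[CH:4]/CO`

Five atoms make up the ring of reacting atoms at the saddle point: N8, N3 and C1 from one reactant, C4 and C6 from the other. The reaction as drawn is `C[N-:8][N+:3]#[C:1]C(F)(F)F.C/[CH:6]=[CH:4]/CO>>C[N:8]1[N:3]=[C:1](C(F)(F)F)[C@H:6](C)[C@H:4]1CO`.

Left side, reactant by reactant. The chain N8, N3, C1 comes first: N8 carries a methyl group and a formal negative charge, N3 carries a formal positive charge and is triple-bonded to C1, and C1 carries the trifluoromethyl group. So this is a nitrile imine, neutral overall, with its two formal charges on neighbouring nitrogens. The other reactant is an alkene drawn trans: C6 carries a methyl group, C4 carries a hydroxymethyl group, and each of these two carbons has one hydrogen. The oxygen stands one carbon away from C4 and has no label, so nothing is drawn happening at it.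

Now the right side, and note to self: read the connectivity off carefully. C1 is joined to C6, the carbon with the methyl group. N8 is joined to C4, the carbon with the hydroxymethyl group. So C1-C6 forms and N8-C4 forms, and those two new bonds close the ring. C6-C4 drops to a single bond. The formal charges on N8 and N3 are gone in the product. What stands on the right is a neutral five-membered ring: N8 keeps its methyl group, N3 is double-bonded to C1, C1 keeps the trifluoromethyl group, and C6 and C4 are stereocentres, each with its original substituent and one hydrogen.

Each number in a solvent rests on single points at the gas-phase geometries, in electronic energy at B3LYP-D3(BJ)/def2-SVP, and is set against the gas phase; the barrier is counted from the complex of the two partners; up to 0.5 kcal/mol counts as about the same. The calculation gives this step a barrier of 8.0 kcal/mol in the gas phase. In acetonitrile the conductor-like model raises the barrier by 1.4 kcal/mol and SMD raises it by 1.6 kcal/mol. In toluene the conductor-like model raises the barrier by 0.8 kcal/mol and SMD raises it by 1.0 kcal/mol. Acetonitrile leaves the barrier 0.6 kcal/mol above where toluene leaves it, both in the conductor-like model. The charges are IAO charges. The labelled atoms are N8, N3 and C1 of the chain and C6 and C4 of the alkene; at them C1-C6 and N8-C4 form, C6-C4 drops to a single bond, and C1-N3 is drawn triple on the left and double on the right. Signs aside, the labelled atoms bear 0.19 e less charge at the transition state than at the reactant end of the path. Of every 100 steps computed alike whose labelled atoms bear over 0.10 e less charge, signs aside, at the transition state, acetonitrile in the conductor-like model lowers the barrier in 31, leaves it about the same in 36 and raises it in 33: this step is one of the 33 with the higher barrier; in SMD acetonitrile raises this step's barrier.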